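`COC[S-:9].C[S:7][S:3]c1ccccc1F`

How high is the climb for S9 to take S7 away from S3? I write the step down: `COC[S-:9].C[S:7][S:3]c1ccccc1F>>COC[S:9][S:7]C.Fc1ccccc1[S-:3]`. As drawn, from left to right, this step is a thiol-disulfide exchange, in which a thiolate attacks one sulfur of a disulfide and the other sulfur leaves as a thiolate. This calculation treats one thiolate anion and one disulfide in a continuum model of the solvent, with no explicit solvent molecule and with no thiol or added base.

I read the bonds. S9-S7 forms. S7-S3 breaks. Those are the two changes, and I hold on to them. S9 carries the negative charge as drawn, and it sits on a methylene that also bears a methoxy group. S7 carries a methyl group. S3 sits on a benzene ring, and the ring carbon next to it bears fluorine. Partner A is `COC[S-:9]`, which bears S9, and partner B is `C[S:7][S:3]c1ccccc1F`, which bears S3 and S7. Three things are open. How long are the two bonds at the saddle point? Which partner gives electrons? What does each partner pay to get into shape?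

I take the geometry now. The breaking bond begins with S7-S3 measuring 2.10 Å at the reactant end of the path. The new bond ends with S9-S7 measuring 2.09 Å at the product end of the path. Between those two ends lies the saddle point, with lengths of 2.83 Å for S9-S7 and 2.27 Å for S7-S3 at the transition state. The optimised structure has a single imaginary frequency of 86i cm-1. The three sulfurs make an angle S9-S7-S3 of 165° at the transition state.

Bond orders are Wiberg bond orders in the IAO basis and charges are IAO charges, at B3LYP-D3(BJ)/ma-def2-SVP (with p functions on hydrogen). How far has each bond come? S9-S7 has made 25% of its change in bond order at the transition state. For the breaking bond, S7-S3 has made 27% of its change in bond order. Where does that put the structure on the path? The saddle point is early.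

On to the electrons. On the attacking sulfur I find a charge of -0.89 e on S9 at the reactant end of the path, then a charge of -0.64 e on S9 at the transition state. On the leaving sulfur I find a charge of 0.04 e on S3 at the reactant end of the path, then a charge of -0.14 e on S3 at the transition state. I check the orbitals too: the gap from the HOMO of partner A to the LUMO of partner B at B3LYP-D3(BJ)/ma-def2-SVP (with p functions on hydrogen), 3.3 eV, is smaller than the gap from the HOMO of partner B to the LUMO of partner A at B3LYP-D3(BJ)/ma-def2-SVP (with p functions on hydrogen), 7.3 eV.

Now I can settle the opening question. The setting, unless another is named: electronic energy, ωB97M-V/def2-TZVP//B3LYP-D3(BJ)/ma-def2-SVP (with p functions on hydrogen), a conductor-like polarizable continuum model of water, with a barrier measured from the separated molecules; the geometries were optimised in that medium too. The calculation gives a barrier that comes to 2.2 kcal/mol above the separated molecules, in electronic energy at ωB97M-V/def2-TZVP//B3LYP-D3(BJ)/ma-def2-SVP (with p functions on hydrogen) in a conductor-like polarizable continuum model of water.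

What about the price of shape? The electronic distortion energy of partner A at B3LYP-D3(BJ)/ma-def2-SVP (with p functions on hydrogen) in a conductor-like polarizable continuum model of water, 0.1 kcal/mol, is smaller than that of partner B, 5.1 kcal/mol. Against that cost stands an electronic interaction energy of -8.5 kcal/mol between the two distorted partners at the transition state at B3LYP-D3(BJ)/ma-def2-SVP (with p functions on hydrogen) in a conductor-like polarizable continuum model of water.

One question remains: where does the step end? It closes with a reaction energy that comes to -9.3 kcal/mol between the separate, relaxed molecules of the two sides, in electronic energy at ωB97M-V/def2-TZVP//B3LYP-D3(BJ)/ma-def2-SVP (with p functions on hydrogen) in a conductor-like polarizable continuum model of water.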